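Start with what hangs on the reacting atoms in `[H]/N=[C:3]1\[N:1]2/[C:9](=C(\C)N)[CH:8]12>>CC(N)=[C:9]=[CH:8][N:1]=[C:3]=N`: C3 carries a doubly bonded nitrogen that bears one hydrogen, C9 carries a doubly bonded outer carbon that bears a methyl group and an amino group, and C8 carries one hydrogen. Its class: steps of two public data sets, computed anew, in which bonds between the same elements form, break and change their order in the same pattern.

The reactant `[H]/N=[C:3]1/[CH:8]2/[C:9](=C(/C)N)[N:1]12` is a bicycle of two three-membered rings that share one edge, with N1 and C8 at the ends of that edge. One ring closes through C3, the other through C9. N1 carries no hydrogen and no outside group: its three bonds all run to ring atoms. Neither structure as drawn has a formal charge, and this is a rearrangement of one molecule, with nothing added or lost.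

The four reacting atoms are N1, C3, C8 and C9, and at the saddle point they form a ring of four atoms. Two ring bonds go in this step: C8-C3 breaks and N1-C9 breaks. The other two bonds of that perimeter gain what the broken ones give up: C8-C9 rises to a double bond, and N1-C3 rises to a double bond. The shared edge stays a single bond, and no hydrogen changes its place.

The product `CC(N)=[C:9]=[CH:8][N:1]=[C:3]=N` is an open chain with no ring left. New in it are two cumulated units: an allene, with C9 now double bonded on both sides, and a carbodiimide, with C3 now double bonded to N1 and to its outer nitrogen. The edge that the rings once shared now links these two units.

Geometries from B3LYP-D3(BJ)/def2-SVP; on them electronic energies in the gas phase, barriers from the minimum at the reactant end of the path. This step's barrier is 30.5 kcal/mol at M06-2X/def2-TZVP and 28.9 kcal/mol at ωB97M-V/def2-TZVP: it moves by -1.6 kcal/mol. Of its class 85 steps are computed alike: for them that move has a median of +0.6 kcal/mol, and eight of ten lie between -0.3 kcal/mol and +1.7 kcal/mol: this step lies under the lower end of that span. A next step of this class computed alike: its barrier at M06-2X/def2-TZVP plus the class's median, give or take 1.1 kcal/mol, is what to expect at ωB97M-V/def2-TZVP: it held in eight of ten or more of these steps. On this step itself 30.5 kcal/mol with the median added gives 31.1 kcal/mol, 2.2 kcal/mol from the 28.9 kcal/mol at ωB97M-V/def2-TZVP: outside that allowance; with nothing added the two barriers lie 1.6 kcal/mol apart; this step is one of the 85 steps counted.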